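`N[C:9](O)([C:5](=O)O)[CH2:4][OH:1]`

Let us start from the bonds. C5-O1 forms, while C9-C5 breaks and C4-O1 breaks, and C9-C4 rises to a double bond. On the board the reactant is `N[C:9](O)([C:5](=O)O)[CH2:4][OH:1]`. C9 carries an amino group, a hydroxyl group, the carboxyl carbon C5 and the methylene carbon C4, and C4 carries the hydroxyl oxygen O1. The whole change is `N[C:9](O)([C:5](=O)O)[CH2:4][OH:1]>>N[C:9](O)=[CH2:4].O=[C:5](O)[OH:1]`. O1 leaves C4 and ends up on C5, so the carboxyl group departs as `O=C(O)O`, and what remains of the skeleton is `C=C(N)O`.

Now we trace the reacting atoms: O1 to C5, C5 to C9, C9 to C4, C4 back to O1. At the saddle point these four atoms form a ring of four.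

The saddle point and the minima on both sides of it were optimised at B3LYP-D3(BJ)/def2-SVP, and the other levels are single points on those structures. What do we want to know? How high is the barrier at the level that gave the structures? What do the other levels give for it? And what does the dispersion term contribute?

Before any energy goes on the board we fix our convention: energies are given in electronic energy at B3LYP-D3(BJ)/def2-SVP in the gas phase, unless something else is named, and a barrier is counted from the minimum at the reactant end of the path.

For the barriers, keeping the structures of the saddle point and of the minima on both sides as B3LYP-D3(BJ)/def2-SVP gave them, the barrier in electronic energy above the minimum at the reactant end of the path in the gas phase is 69.3 kcal/mol at B3LYP-D3(BJ)/def2-SVP, 69.4 kcal/mol at B3LYP/def2-SVP and 72.2 kcal/mol at ωB97M-V/def2-TZVP.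

The reaction energies get their own corner of the board. With the structures' own level we obtain a reaction energy of -12.3 kcal/mol in electronic energy between the minima at the two ends of the path at B3LYP-D3(BJ)/def2-SVP in the gas phase. Next we write a reaction energy of -14.4 kcal/mol in electronic energy between the minima at the two ends of the path at B3LYP/def2-SVP//B3LYP-D3(BJ)/def2-SVP in the gas phase. The third entry is a reaction energy of -7.7 kcal/mol in electronic energy between the minima at the two ends of the path at ωB97M-V/def2-TZVP//B3LYP-D3(BJ)/def2-SVP in the gas phase.

Now the shifts of the barrier. For the dispersion term, at B3LYP-D3(BJ)/def2-SVP, in electronic energy, the D3(BJ) dispersion term moves the barrier, counted from the minimum at the reactant end of the path, by 0.1 kcal/mol, which counts as about the same. For the remaining level, set against B3LYP-D3(BJ)/def2-SVP, ωB97M-V/def2-TZVP//B3LYP-D3(BJ)/def2-SVP raises the barrier, counted from the minimum at the reactant end of the path, by 2.8 kcal/mol, both in electronic energy in the gas phase.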